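What can be read off the drawing before anything is computed? The diazo compound `CC[CH:6]=[N+:9]=[N-:1]` carries an ethyl group on C6, and the alkyne `[CH:7]#[C:3]OCC` carries an ethoxy group on C3 and a hydrogen on C7. The reaction as drawn is `CC[CH:6]=[N+:9]=[N-:1].CCO[C:3]#[CH:7]>>CCO[C:3]1=[CH:7][N:1]=[N:9][C@H:6]1CC`: C6-C3 and N1-C7 form, and a ring of five atoms closes. The second member changes one thing: its alkyne, `[CH:7]#[C:3]C(C)C`, has an isopropyl group on C3. The group that varies therefore stands on an atom that forms a new bond.

What should that change do? The forecaster reasoned that an isopropyl group would leave the triple bond almost unpolarized. The forecaster thought that this group would also come close to the ethyl group on C6. It judged that these two effects would make that transition state relatively high in energy. The forecaster reasoned that the oxygen of the ethoxy group would push electron density onto C7 and leave C3 with cationic character. It expected the oxygen to stabilize the positive charge building at C3. It also judged the ethoxy group to be smaller at the point of contact. The forecaster concluded that the ethoxy member should have the lower barrier by a noticeable margin.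

Unless something else is named, barriers are counted from the separated molecules and given in electronic energy, in the gas phase, at ωB97M-V/def2-TZVP//B3LYP-D3(BJ)/def2-SVP. The blind forecast that the ethoxy member would have the lower barrier holds: the barrier in electronic energy above the separated molecules at ωB97M-V/def2-TZVP//B3LYP-D3(BJ)/def2-SVP in the gas phase for the isopropyl member, 15.8 kcal/mol, is higher than that for the ethoxy member, 12.3 kcal/mol. On the size of the gap, the blind forecast of 3.0 kcal/mol for the gap by which the ethoxy member would lie below the other, both barriers taken in electronic energy above the separated molecules at ωB97M-V/def2-TZVP//B3LYP-D3(BJ)/def2-SVP in the gas phase, came out 0.5 kcal/mol too small, which counts as a hit. In the calculation, the barrier in electronic energy above the separated molecules at ωB97M-V/def2-TZVP//B3LYP-D3(BJ)/def2-SVP in the gas phase of the isopropyl member lies 3.5 kcal/mol above that of the ethoxy member.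

What has to be known next is the state of each new bond at each transition state. By bond order is meant the Wiberg bond order in the IAO basis, at B3LYP-D3(BJ)/def2-SVP. The next bond to ask about is C6-C3, the one that reaches the carbon bearing the changed group. In the optimised structures, C6-C3 at the transition state of the isopropyl member, 2.29 Å, is longer than that bond at the transition state of the ethoxy member, 2.20 Å. What about N1-C7, at the carbon that bears only hydrogen? Here N1-C7 at the transition state of the ethoxy member, 2.47 Å, is longer than that bond at the transition state of the isopropyl member, 2.31 Å.

Lengths alone leave a question open: how far have the forming bonds come? The mean share of their change in bond order that the two forming bonds have made at the transition state of the ethoxy member, 24%, and that at the transition state of the isopropyl member, 26%, are about the same. As for the place on the path, the transition state is early in both members. How evenly do the two bonds change? The synchronicity at the transition state of the ethoxy member, 0.79, is smaller than that at the transition state of the isopropyl member, 0.89.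

Where does each reaction end? The reaction energy in electronic energy between the separate, relaxed molecules of the two sides at ωB97M-V/def2-TZVP//B3LYP-D3(BJ)/def2-SVP in the gas phase for the ethoxy member, -68.9 kcal/mol, is lower than that for the isopropyl member, -59.1 kcal/mol. Is the comparison of barriers tied to one method? For the method used for the geometries, the barrier in electronic energy above the separated molecules at B3LYP-D3(BJ)/def2-SVP in the gas phase for the isopropyl member, 12.3 kcal/mol, is higher than that for the ethoxy member, 9.3 kcal/mol.

Does the C6-C3 distance at the transition state go with the barrier in this pair?

In this pair the lower barrier in electronic energy above the separated molecules at ωB97M-V/def2-TZVP//B3LYP-D3(BJ)/def2-SVP in the gas phase goes with the shorter C6-C3 distance at the transition state.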